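Question: for the rearrangement `C[C:9](C)(/[CH:3]=[N:7]\[C-:5]=[NH2+])[CH2:6]O>>C[C:9](C)=[CH:3]/[N:7]=[C:5](/N)[CH2:6]O`, how high is the barrier, how long are the two changing bonds at the saddle point, and where between the two sides does the saddle point stand?

The forecaster thought at once of an alkyl shift within one molecule. It pictured the hydroxymethyl carbon bridging its old partner and its new one inside a ring of five atoms. The forecaster reasoned that the receiving carbon is carbene-like and that its lone pair would be spent on the new bond. It reasoned that the product would be neutral and conjugated, so the step should release energy. The forecaster argued that such a release should pull the saddle point toward the reactant side. It reasoned also that a saturated carbon would have to be pried loose from a carbon with four carbon neighbours, and that this should pull the other way. The forecaster concluded that the transition state would be central. For the lengths, the forecaster expected the forming bond to be the longer of the two and the breaking bond to be stretched but shorter. For the barrier, the forecaster assumed that a shift of a tetrahedral carbon through a ring of five would carry an intrinsic cost. It thought that the two methyl groups and the nitrogen-flanked carbon would ease that cost, and it guessed the barrier from its experience with migrations of this kind.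

Now the structures as drawn. In the reactant `C[C:9](C)(/[CH:3]=[N:7]\[C-:5]=[NH2+])[CH2:6]O`, C6 carries the hydroxyl group and is bonded to C9, which also bears two methyl groups and C3. C3 is doubly bonded to N7, and N7 is bonded to C5, which is drawn with a negative formal charge next to a positively charged nitrogen. In the product `C[C:9](C)=[CH:3]/[N:7]=[C:5](/N)[CH2:6]O`, C6 is bonded to C5. Between the two pictures C6-C9 breaks and C6-C5 forms. C9-C3 and N7-C5 rise to double bonds, and C3-N7 and the bond from C5 to the positively charged nitrogen drop to single bonds. The ring of five at the saddle point is made of C6, C9, C3, N7 and C5.

For the geometry of that ring, the calculation gives lengths of 2.15 Å for C6-C9 and 2.23 Å for C6-C5 at the transition state. On what the next numbers mean: the charges are IAO charges and the bond orders are of Wiberg's kind, in the IAO basis, at B3LYP-D3(BJ)/def2-SVP on the data set's geometries. The calculation gives C6-C9 with a bond order of 0.46 at the transition state and C6-C5 with a bond order of 0.36. In the backbone of the ring it gives C9-C3 with a bond order of 1.31 and C3-N7 with a bond order of 1.43. On how much of each change is there: C6-C9 stands at 52% of its change in bond order, and C6-C5 stands at 37% of its change in bond order. For the pair as a whole, on average the two forming and breaking bonds stand at 45% of their change in bond order. The calculation finds C6 with a charge of -0.11 e, C5 with a charge of 0.12 e and C9 with a charge of 0.01 e.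

The remaining question is one of energy, and here energies are given in electronic energy at B3LYP-D3/TZVP in the gas phase, unless something else is named, and a barrier is counted from the reactant as the data set optimised it on its own. The RGD1 data set reports no path followed from this saddle point at a DFT level; it assigned the saddle point to this reaction with a trained classifier; the energies, at B3LYP-D3/TZVP, are the set's own, and the bond orders and charges are ours, at B3LYP-D3(BJ)/def2-SVP on the set's geometries. The data set lists this step in the opposite direction: the side told here as the reactant is the one that it lists as the product, and the barrier told here is counted from the data set's own energies of the saddle point and of that side. For the step as told here the calculation gives a 52.3 kcal/mol barrier in electronic energy at B3LYP-D3/TZVP in the gas phase (above the reactant as the data set optimised it on its own). Between the two sides it gives a reaction energy of -27.7 kcal/mol in electronic energy at B3LYP-D3/TZVP in the gas phase (between the molecules of the two sides, each as the data set optimised it on its own). For the way back it gives a reverse barrier of 80.0 kcal/mol in electronic energy at B3LYP-D3/TZVP in the gas phase (above the product as the data set optimised it on its own).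

The verdicts come item by item. On the breaking bond: the blind forecast of 2.05 Å for C6-C9 at the transition state came out 0.10 Å too short, which counts as a hit. On the forming bond: the forecast of 2.25 Å for C6-C5 came out 0.02 Å too long, which counts as a hit. On the position of the saddle point: the blind forecast that the transition state would be central holds: the transition state is central. On the barrier: the blind forecast of 28.0 kcal/mol for the barrier in electronic energy at B3LYP-D3/TZVP in the gas phase (above the reactant as the data set optimised it on its own) came out 24.3 kcal/mol too low.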